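`C/[C:1](=[N:8]\O)[C@@H:3](C)[C:5](N)=O`

The bonds that have to be made and broken, C5-N8 and C3-C5, are read off the labelled reaction `C/[C:1](=[N:8]\O)[C@@H:3](C)[C:5](N)=O>>C/[C:1]([N:8](O)[C:5](N)=O)=[CH:3]/C`. The steps of its class are taken from two public data sets and computed anew: those in which the same pattern of bonds between the same elements forms, breaks and changes in order. The reaction as drawn has one molecule on each side, and the two molecules are isomers. The reactant is an oxime that also carries a primary amide group. C1 is doubly bonded to N8, and N8 bears a hydroxyl group. Besides N8, C1 holds a methyl group and C3. C3 is a stereocentre, and its four substituents are one hydrogen, a methyl group, C1 and C5. C5 is the carbonyl carbon of the amide group: it bears its oxygen and an amino group, and C3 is its one link to the rest of the molecule. N8 and C5 have no bond to each other in the reactant; the chain that connects them runs through C1 and C3. C3-C5 breaks and C5-N8 forms, so the amide carbon exchanges C3 for N8 as its partner and keeps its oxygen and amino group. At the saddle point the reacting atoms C1, C3, C5 and N8 form a ring of four atoms. In the same step C3-C1 rises to a double bond and C1-N8 drops to a single bond. The product is an alkene with a urea unit on C1: N8 now bears C1, C5 and the hydroxyl group, C5 is the urea carbon, and the stereocentre at C3 is gone, with a hydrogen and a methyl group left on that atom. No hydrogen changes its atom in this step. Electronic energies in the gas phase, barriers from the minimum at the reactant end of the path; both levels on geometries from B3LYP-D3(BJ)/def2-SVP. The barrier of this step: 67.4 kcal/mol at B3LYP/def2-SVP; 67.2 kcal/mol at B3LYP-D3(BJ)/def2-SVP; the move, -0.2 kcal/mol. For that change the class's median is -0.1 kcal/mol over 282 steps computed alike; eight of ten lie between -0.8 kcal/mol and +0.5 kcal/mol; this step lies inside that span. The class's median move, -0.1 kcal/mol, is small: what counts on a next step of this class computed alike is the allowance: the barrier at B3LYP/def2-SVP with the median added came within 0.7 kcal/mol of the barrier at B3LYP-D3(BJ)/def2-SVP in eight of ten or more of these steps. On this step itself 67.4 kcal/mol with the median added gives 67.3 kcal/mol, 0.1 kcal/mol from the 67.2 kcal/mol at B3LYP-D3(BJ)/def2-SVP: within that allowance; without the median added the miss is 0.2 kcal/mol; this step is one of the 282 steps counted.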